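`[H]/N=[CH:4]\[C:6](=C)[CH:5](O)[O:1]C`

C4-O1 has to form in the reaction `[H]/N=[CH:4]\[C:6](=C)[CH:5](O)[O:1]C>>C=[C:6]=[CH:5]O.[H]/N=[CH:4]\[O:1]C`, C6-C4 has to break and C5-O1 has to break. What changes in this step is this: a carbon-oxygen bond forms, a carbon-carbon bond breaks, a carbon-oxygen bond breaks and a carbon-carbon single bond becomes a double bond; the class of this step holds steps that start from one molecule, taken from two public data sets and computed anew, that share one pattern of such changes with it. In the steps of one class the same bonds change and the same ones share an atom; the members have at most 10 non-hydrogen atoms.

The reactant is a single open-chain molecule. C6 carries a terminal methylene group through a double bond, and its two other neighbours are the carbons C4 and C5. C4 is the carbon of an imine, bears one hydrogen, and is doubly bonded to a nitrogen that carries one hydrogen of its own. That hydrogen on nitrogen is drawn on the same side of the imine double bond as C6. C5 is a hemiacetal carbon: it bears a hydroxy group, one hydrogen and O1, and O1 carries a methyl group. In the reactant, C4 and O1 are linked only through C6 and C5, by a path of three bonds. In this step C5-C6 rises to a double bond. At the saddle point C4, C6, C5 and O1 form a ring of four atoms. Two separate molecules result: an allene with C6 as its central carbon and the hydroxy group on C5, and an imidate in which C4 bears the methoxy oxygen O1, with the hydrogen on nitrogen drawn on the side of O1.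

Measured from the minimum at the reactant end of the path, the two barriers share one level, B3LYP-D3(BJ)/def2-SVP in the gas phase, which also gave geometries and harmonic frequencies; in this class one molecule passes through the saddle point. No vibration is ever at rest; what all of them keep at absolute zero is the zero-point energy, and its change enters the barrier. This step's barrier is 72.2 kcal/mol in electronic energy and 69.5 kcal/mol with zero-point energy: a correction of -2.7 kcal/mol. 325 steps of the class are counted: their median correction is -3.1 kcal/mol, and four of five run from -4.3 kcal/mol to -2.0 kcal/mol; this step's correction lies inside that range. On a further step of the class take 3.1 kcal/mol off the electronic barrier and keep a margin of 1.2 kcal/mol: that held in at least four of five counted steps. What the median correction gives here, 69.1 kcal/mol, misses the computed 69.5 kcal/mol by 0.4 kcal/mol: inside the margin.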